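Read the groups around the reacting atoms in this reaction: `COC[C-:5]([N+:3]#[C:6]C)[CH:10]=[C:2](C)[CH3:4]>>COC[C:5](/[N:3]=[CH:6]/C)=[CH:10]/[C:2](C)=[CH2:4]`. As drawn, from left to right, this step is a [1,6] shift of hydrogen from a methyl group, cis to the dipole on the far carbon of the vinyl group, to the nitrile carbon of a C-vinyl nitrile ylide, giving a 2-azatriene. What sits at the reacting atoms? C6 bears a methyl group and is tied to N3 by a triple bond. N3 carries the formal positive charge, and its other neighbour, C5, carries the formal negative charge. C5 also bears a methoxymethyl group and the vinyl carbon C10, which has one hydrogen. C10 is double-bonded to C2, and C2 holds two methyl groups: the one built on C4, which gives up H4, and a second one. Which bonds change? H4 passes from C4 to C6: H4-C4 breaks and H4-C6 forms. C4-C2 rises to a double bond, which makes C4 a methylene end. C2-C10 drops to a single bond, and C10-C5 rises to a double bond. C6, now bearing the former H4 and its methyl group, is double-bonded to N3. And the formal charges? The product, `C=C(C)/C=C(COC)\N=C\C`, is drawn with none. Every barrier here is an electronic energy at B3LYP-D3(BJ)/def2-SVP; the structures are the gas-phase ones throughout, and a solvent model is laid on them in single-point calculations; every barrier is taken from the reactant at its lowest located minimum. For this step a barrier of 12.2 kcal/mol in the gas phase stands beside one of 12.6 kcal/mol in a conductor-like polarizable continuum model of acetonitrile: a change of +0.4 kcal/mol. Across the 166 steps counted in this class, a median shift of +1.2 kcal/mol is found, and a span of +0.8 kcal/mol to +1.5 kcal/mol for eight of ten; this step belongs to those counted and lies below that span. Where a further step of this class comes in, the barrier in the gas phase plus 1.2 kcal/mol serves as the estimate of the one in the conductor-like model of acetonitrile, plus or minus 0.4 kcal/mol (so far does the span reach from its median); the margin is on the shift alone, not on how true the continuum model is. Worked through for this step, 12.2 kcal/mol plus 1.2 kcal/mol equals 13.4 kcal/mol, beside 12.6 kcal/mol computed in the conductor-like model of acetonitrile, a distance of 0.8 kcal/mol, outside the margin; without the 1.2 kcal/mol of the rule the gap is 0.4 kcal/mol, the smaller of the two: here the 1.2 kcal/mol takes the estimate further off.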